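The bonds to be made and broken are read from the reaction as drawn, `CCOC(=O)c1cc[c:9]([N:4]=[N+:5]=[N-:2])[n:1]c1>>CCOC(=O)c1cc[c:9]2[n:4][n:5][n:2][n:1]2c1`. As drawn, from left to right, this step is an azide-tetrazole ring closure. One bond forms, N1-N2, and it joins the ring nitrogen N1 to the terminal nitrogen N2 of the azide group. No atom leaves the molecule and no bond is cut outright: the other two changes are changes of order. C9-N4, the bond from the ring carbon to the azide group, gains double-bond character. N5-N2, the bond from the central azide nitrogen to the terminal one, goes down in computed bond order.

The starting molecule, `CCOC(=O)c1cc[c:9]([N:4]=[N+:5]=[N-:2])[n:1]c1`, is a pyridine with two substituents, an azide group and an ethyl ester group. The azide group sits on C9, the ring carbon directly bonded to N1, so the new bond closes a ring between neighbouring positions of the pyridine. The azide chain runs from N4, bonded to C9, through N5 to N2, and as drawn it carries a formal positive charge on N5 and a formal negative charge on N2. Neither C9 nor N1 bears a hydrogen atom, and the remaining ring neighbour of each is a carbon that bears one. The ester group stands on the ring carbon para to C9 and meta to N1, and it is bonded to none of the reacting atoms.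

The product, `CCOC(=O)c1cc[c:9]2[n:4][n:5][n:2][n:1]2c1`, holds the same atoms in a fused bicycle. A six-membered ring and a five-membered ring are joined in it, and the five-membered ring holds four nitrogen atoms and one carbon atom. The two rings share the atoms C9 and N1, and the atoms of the new ring run C9, N4, N5, N2, N1. N1 now has three ring bonds, to C9, to N2 and to its neighbouring carbon. The drawn product carries no formal charges. The ester group stays on the six-membered ring, untouched by the step.

A bond's progress is the share made of its change in Wiberg bond order from end to end of the path; the energies, electronic, in the gas phase, at B3LYP-D3(BJ)/def2-SVP, count from the minimum at the reactant end of the path. 20.5 kcal/mol is the barrier, +2.1 kcal/mol the reaction energy. The saddle point has N1-N2 at 1.98 Å (bond order 0.45). The 382 steps of its class, computed alike, have a median of 36% for how far the forming bond has come at the saddle point, and eight of ten lie between 23% and 39%; here it is 37%: this step lies inside that span. Halved at the median of their reaction energies, +0.9 kcal/mol, these steps show a median of 25% at the saddle points of the half with the lower reaction energies and of 38% in the other half: in this class the bonds have come less far at the saddle points of the steps with the lower reaction energies; this step is of the half with the higher reaction energies. Three classes, computed alike and ordered by their median reaction energies, each with that median and, behind it, the median of how far the bonds have come at its saddle points: a 1,3-dipolar cycloaddition of a nitrile oxide to an alkene, 1,461 steps: -34.6 kcal/mol, 26%; a ring closure of an alpha-diazoimine to a 1,2,3-triazole, 54 steps: -22.4 kcal/mol, 20%; this step's class, 382 steps: +0.9 kcal/mol, 36%. Within 13 points of the median of this step's class: there lie eight of ten or more of its steps, and so much a next step of the class has to allow for; less far the lower that next step's reaction energy. With the geometries unchanged, a better level, ωB97M-V/def2-TZVP, gives this step a reaction energy of -3.6 kcal/mol. In electronic energy the step is therefore downhill, not uphill. At ωB97M-V/def2-TZVP the median reaction energy for this step's class would be about -5 kcal/mol in place of +0.9 kcal/mol, so over half of the steps counted for it are downhill, not uphill. At ωB97M-V/def2-TZVP the median reaction energy for the 1,3-dipolar cycloaddition of a nitrile oxide to an alkene would be about -45 kcal/mol in place of -34.6 kcal/mol.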